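`C[N:4](C)Cc1ccoc1.C[CH2:8][Cl:6]`

Let us begin with what is on the board. On the left stand two neutral molecules. N4 carries two methyl groups and a methylene, and that methylene leads to a furan ring, five atoms with one oxygen among them. The partner is chloroethane: C8 carries a methyl group, two hydrogens and Cl6. Written out, the step is `C[N:4](C)Cc1ccoc1.C[CH2:8][Cl:6]>>C[N+:4](C)(Cc1ccoc1)[CH2:8]C.[Cl-:6]`. On the right N4 bears four carbons and a positive charge, and Cl6 stands alone as chloride. The step drawn here, read from left to right, is a Menshutkin reaction (an amine with an alkyl halide). Reading the two sides against each other, N4-C8 forms and C8-Cl6 breaks in the same step.

How high should the climb be? From the structures alone, one would expect the methyl group on C8 to push the barrier up somewhat. Chloride as a leaving group should push it up further. The forecaster reasoned that the furan ring should pull mildly on N4 by induction, and it thought the amine would then be a slightly weaker nucleophile. That should raise the barrier a little more. And the far end of the path? The forecaster reasoned that the surrounding medium would stabilize the ions, so the step should release energy. The forecaster thought that the chloride leaving group would limit that gain.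

We fix our terms before any energy goes on the board: the level is ωB97M-V/def2-TZVP//B3LYP-D3(BJ)/ma-def2-SVP (with p functions on hydrogen) in a conductor-like polarizable continuum model of acetonitrile and the energies are given in electronic energy, unless something else is named; a barrier is counted from the separated molecules; the geometries were optimised in that medium too. The saddle point, taken bare, shows a barrier of 15.7 kcal/mol in electronic energy above the separated molecules at ωB97M-V/def2-TZVP//B3LYP-D3(BJ)/ma-def2-SVP (with p functions on hydrogen) in a conductor-like polarizable continuum model of acetonitrile. The blind forecast of 28.0 kcal/mol for the barrier in electronic energy above the separated molecules at ωB97M-V/def2-TZVP//B3LYP-D3(BJ)/ma-def2-SVP (with p functions on hydrogen) in a conductor-like polarizable continuum model of acetonitrile was 12.3 kcal/mol too high.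

Now we walk through the kinds of energy for this one saddle point. With zero-point energy included, we read a barrier of 16.6 kcal/mol in electronic energy with zero-point energy above the separated molecules at ωB97M-V/def2-TZVP//B3LYP-D3(BJ)/ma-def2-SVP (with p functions on hydrogen) in a conductor-like polarizable continuum model of acetonitrile. The enthalpy of activation is the heat content of the saddle point minus that of the separated molecules, with the thermal terms of vibration, rotation and translation counted in. For this step we write a barrier of 16.7 kcal/mol in enthalpy above the separated molecules at ωB97M-V/def2-TZVP//B3LYP-D3(BJ)/ma-def2-SVP (with p functions on hydrogen) in a conductor-like polarizable continuum model of acetonitrile.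

Next comes free energy, the entry that people usually quote. Going from electronic energy to free energy (harmonic, 1 atm) at B3LYP-D3(BJ)/ma-def2-SVP (with p functions on hydrogen) in a conductor-like polarizable continuum model of acetonitrile raises the barrier, counted from the separated molecules, by 12.2 kcal/mol. The saddle point then shows a barrier of 27.9 kcal/mol in free energy (harmonic, 1 atm) above the separated molecules at ωB97M-V/def2-TZVP//B3LYP-D3(BJ)/ma-def2-SVP (with p functions on hydrogen) in a conductor-like polarizable continuum model of acetonitrile. A change of standard state gives a barrier of 26.0 kcal/mol in free energy (harmonic, 1 M) above the separated molecules at ωB97M-V/def2-TZVP//B3LYP-D3(BJ)/ma-def2-SVP (with p functions on hydrogen) in a conductor-like polarizable continuum model of acetonitrile. The treatment of the low modes is the remaining choice on the board. With it we write a barrier of 28.9 kcal/mol in free energy (low modes after Grimme, 1 atm) above the separated molecules at ωB97M-V/def2-TZVP//B3LYP-D3(BJ)/ma-def2-SVP (with p functions on hydrogen) in a conductor-like polarizable continuum model of acetonitrile. Its partner at the other standard state is a barrier of 27.0 kcal/mol in free energy (low modes after Grimme, 1 M) above the separated molecules at ωB97M-V/def2-TZVP//B3LYP-D3(BJ)/ma-def2-SVP (with p functions on hydrogen) in a conductor-like polarizable continuum model of acetonitrile.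

Where does the step lead? The path ends with a -27.8 kcal/mol reaction energy in electronic energy between the minima at the two ends of the path at B3LYP-D3(BJ)/ma-def2-SVP (with p functions on hydrogen) in a conductor-like polarizable continuum model of acetonitrile. The calculation also finds a -23.1 kcal/mol reaction energy in electronic energy between the minima at the two ends of the path at ωB97M-V/def2-TZVP//B3LYP-D3(BJ)/ma-def2-SVP (with p functions on hydrogen) in a conductor-like polarizable continuum model of acetonitrile. Our two sides show a -17.7 kcal/mol reaction energy in electronic energy between the separate, relaxed molecules of the two sides at ωB97M-V/def2-TZVP//B3LYP-D3(BJ)/ma-def2-SVP (with p functions on hydrogen) in a conductor-like polarizable continuum model of acetonitrile. The blind forecast of -10.0 kcal/mol for the reaction energy in electronic energy between the separate, relaxed molecules of the two sides at ωB97M-V/def2-TZVP//B3LYP-D3(BJ)/ma-def2-SVP (with p functions on hydrogen) in a conductor-like polarizable continuum model of acetonitrile was 7.7 kcal/mol too high.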